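`C/[C:2]([N:6]=[N+:1]=[N-:3])=[N:5]\C1CCC1`

The bond to make is N5-N3, and nothing has to be broken outright: the step joins two nitrogens of one molecule, and no atom leaves. With the ring of the product written in alternating single and double bonds, N5-C2 and N6-N1 drop to single bonds and C2-N6 rises to a double bond.

The starting material is `C/[C:2]([N:6]=[N+:1]=[N-:3])=[N:5]\C1CCC1`. Its central carbon, C2, carries three things: a methyl group, the azide chain through N6, and a double bond to N5. The azide chain runs from N6 through N1 to N3, with a formal positive charge on N1 and a formal negative charge on N3, the free end of the chain. N5 carries a cyclobutyl group, attached through one carbon of that ring. So the two nitrogens that have to meet are the free end of the azide chain and the nitrogen that bears the cyclobutyl group, and both are tied to the same carbon, C2, through short links.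

The product is `C[c:2]1[n:6][n:1][n:3][n:5]1C1CCC1`. It has a five-membered ring made of one carbon and four nitrogens. Going round that ring, the atoms stand in the order C2, N6, N1, N3, N5, and then back to C2. The methyl group stays on C2, which is now a ring carbon between N6 and N5. The cyclobutyl group stays on N5, which is now a ring nitrogen between C2 and N3. The two groups therefore end up on neighbouring ring atoms. The other three nitrogens, N6, N1 and N3, carry no group at all. The four-membered carbon ring of the cyclobutyl group is the same in both drawings. The product is drawn with no formal charges, and it holds the same atoms as the starting material.

For this reaction's class there is a card, counted over 31 reactions that we computed ourselves; as drawn, each is an azide-tetrazole ring closure, and each has a path that joins its two ends; all of them start from an acetimidoyl azide. The level is ωB97M-V/def2-TZVP//B3LYP-D3(BJ)/def2-SVP in the gas phase, the energies are electronic, and a barrier counts from the minimum at the reactant end of the path. From 13.7 kcal/mol to 15.7 kcal/mol run the middle eight tenths of the card's barriers; the median of all is 15.1 kcal/mol. As an estimate for a member left out, the median of the others has a mean absolute error of 0.8 kcal/mol; for 97% of the members it lies within two kcal/mol. This reaction's own estimate, made without it, is 15.1 kcal/mol. The barrier from the calculation itself is 13.7 kcal/mol. This barrier lies at the lower edge of the span in which eight of ten of the card's barriers lie. At 1.4 kcal/mol too high, the estimate's miss is larger than the card's mean error of 0.8 kcal/mol. At the saddle point, for N5-N3 eight of ten of the card's reactions have 2.13 Å to 2.19 Å, the card estimates 2.16 Å, and the calculation gives 2.19 Å. Judged by how far the bond changes have come, the transition state is early.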